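`c1c([c:6](cc2nn(nc21)-c1ccc(cc1)Cl)[NH:4][C:3]([CH:5]([CH3:7])C)=[O:1])C`

On the carbon side of C3-N4 stand the carbonyl oxygen O1 and an isopropyl group attached through C5, whose methyl carbon C7 lets us follow its turning; on the nitrogen side stand H4 and an aromatic ring attached through C6. The molecule is `c1c([c:6](cc2nn(nc21)-c1ccc(cc1)Cl)[NH:4][C:3]([CH:5]([CH3:7])C)=[O:1])C`. In this drawing N4 is bonded to C3, C6 and H4, while C3 is bonded to O1, N4 and C5. The ring holding C6 is a benzene ring fused to a triazole, with a methyl group on one carbon beside C6 and a hydrogen on the other; the middle nitrogen of the triazole carries a para-chlorophenyl ring. Start and end carry the same bonds, and they differ in the way these groups face one another across C3-N4. The step is a turn about the carbon-nitrogen bond in an N-aryl amide. The drawing leaves several matters open. Which neighbour of N4 lies beside O1 at each end? Does C3-N4 stretch on the way over, does C3-O1 respond, and does N4 leave the plane of its substituents? Do the aromatic ring and the isopropyl group stay put, or do they move with the turning bond, and how far does the isopropyl group swing? How much energy does the passage cost, and does free energy give a different figure from electronic energy? Is there a second way for the bond to turn? The answers come from one set of calculated structures. Both geometries and energies stem from OrbMol v2 (a neural network potential). The side of O1 is held by C6 in the first minimum and by H4 in the second minimum. The torsion O1-C3-N4-H4 moves from about -170° in the first minimum to 75° at the saddle and to about 5° in the second minimum. The torsion O1-C3-N4-C6 is about 0° in the first minimum, -59° at the saddle point and about 180° in the second minimum. At the saddle point both groups on N4 lean toward O1, one on each face of the carbonyl plane. The angle sum at N4 reads about 345° at the transition state, against 359° in the first minimum and 360° in the second minimum. In the first minimum C3-N4 is 1.37 Å, at the saddle point 1.45 Å, in the second minimum 1.37 Å. C3-O1 runs from 1.21 Å in the first minimum to 1.20 Å at the transition state and to 1.22 Å in the second minimum. The attached groups come next. The group joined through C6-N4 turns as well. C3-C5 turns as well on the way. At the saddle point the torsion N4-C3-C5-C7 comes to 62°; it is about 100° in the first minimum and about 125° in the second minimum. OrbMol v2 was trained to match ωB97M-V with def2-TZVPD. The energies follow from the same structures. Gas-phase electronic energy is meant, counted from the starting form, if nothing else is said. The forward step carries a barrier of 13.9 kcal/mol in electronic energy and a barrier of 13.7 kcal/mol in free energy (298 K, one atmosphere, low modes treated after Grimme). The path started from one starting conformer. The second minimum faces 12.7 kcal/mol in electronic energy for the reverse step. The second minimum sits 1.2 kcal/mol above the first in electronic energy. In free energy at 298 K the end lies at 0.6 kcal/mol against the start. Just one of the two paths over the top was calculated.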